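`N#CC[C:8](CC#N)=[S+:7][O-:6].c1coc(C[C:1]#[CH:4])n1`

Two cyanomethyl groups sit on C8 of the sulfine, and a methylene group carrying an oxazole ring sits on C1 of the alkyne, as drawn in `N#CC[C:8](CC#N)=[S+:7][O-:6].c1coc(C[C:1]#[CH:4])n1>>N#CC[C:8]1(CC#N)[S:7][O:6][C:1](Cc2ncco2)=[CH:4]1`. That methylene is joined to the oxazole at the ring carbon between its oxygen and its nitrogen. Each cyanomethyl arm is a methylene carrying a cyano group, and C8 bears no hydrogen. The sulfine reacts through a unit of three atoms: C8 is double-bonded to S7, and S7 is bonded to O6, with the positive formal charge drawn on S7 and the negative one on O6. The alkyne is terminal: C4 is the end carbon and bears a hydrogen, and C1 is the inner carbon, triple-bonded to C4. Two bonds form when these molecules meet. The end carbon C4 attaches to C8 as the new C8-C4 bond forms, and the inner carbon C1 attaches to the oxygen as the new O6-C1 bond forms. In the same step C8-S7 drops to a single bond and C4-C1 goes from a triple to a double bond. The product has a new ring of five atoms: three carbons, one sulfur and one oxygen. In it C8 has four single bonds, C1 now bears O6, and S7 and O6 carry no formal charge.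

Of this reaction's class 35 reactions are computed by us and summarised on a card (the numbers of one class's reactions, counted together); each is, as drawn, a 1,3-dipolar cycloaddition of a sulfine (a thiocarbonyl oxide) to an alkyne; they all pair a thiocarbonyl S-oxide with a terminal alkyne; where a reaction has more than one path, the card counts the one that bonds the substituted carbon of the alkyne to the oxygen end of the dipole. The setting: electronic energy, ωB97M-V/def2-TZVP//B3LYP-D3(BJ)/def2-SVP, the gas phase; a barrier is measured from the separated molecules. Eight of ten barriers of the card lie between 18.5 kcal/mol and 23.1 kcal/mol; the median is 20.0 kcal/mol. For a member left out, the estimate by the others' median lies 1.4 kcal/mol from its calculated barrier on the mean; it comes within two kcal/mol for 66% of the members. The estimate for this reaction is 20.0 kcal/mol: the median of the members beside it. Calculated, this reaction's barrier is 17.5 kcal/mol. This reaction's barrier falls under the lower end of the span of eight of ten of the card's barriers. Estimate and calculation lie 2.5 kcal/mol apart, the estimate too high; on the mean the card errs by 1.4 kcal/mol, so this miss is the larger. At the saddle point, for C8-C4 eight of ten of the card's reactions have 2.11 Å to 2.25 Å, the card estimates 2.15 Å, and the calculation gives 2.15 Å; for O6-C1 eight of ten of the card's reactions have 2.08 Å to 2.35 Å, the card estimates 2.26 Å, and the calculation gives 2.24 Å.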